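Notes to self, starting at the reactant end, where the two molecules are still separate and every bond is as drawn. The first partner is `COC(=O)[N-:4][N+:6](C)=[CH2:1]`. Reading along its chain: a methylene carbon C1, doubly bonded to N6, which carries a methyl group and the formal positive charge; then N4, which carries the formal negative charge and the methyl carbamate group. The second partner is `CO[CH:8]=[CH2:7]`, a vinyl ether. C7 is its methylene end and C8 is the carbon that bears the methoxy group.

The product is `COC(=O)[N:4]1[N:6](C)[CH2:1][CH2:7][C@@H:8]1OC`. It is a five-membered ring with two adjacent nitrogens, and the methoxy group sits on the ring carbon next to the nitrogen that holds the carbamate. The whole thing in one line: `COC(=O)[N-:4][N+:6](C)=[CH2:1].CO[CH:8]=[CH2:7]>>COC(=O)[N:4]1[N:6](C)[CH2:1][CH2:7][C@@H:8]1OC`.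

Bookkeeping from the drawings. C1-C7 forms. N4-C8 forms. C1-N6 drops to a single bond, and C7-C8 drops to a single bond. So the three-atom chain of the first partner adds across the double bond of the second, and the ring closes. The transition state has the endo shape.

Questions to keep in view while walking the path. How far apart do the reacting ends stand at the start of the stretch in which the bonds change? Do the two new bonds change in step, or one after the other? Where on the path does the top sit, and how high is it? What do the new bonds look like at the product end?

Two conventions, so that I do not trip over them when I reread this. For the energies: energies are given in electronic energy at B3LYP-D3(BJ)/def2-SVP in the gas phase, unless something else is named, and a barrier is counted from the complex of the two partners. For the bonds: the bond orders are of Wiberg's kind, in the IAO basis.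

Now the start of the stretch. The things to look at are the two gaps between the partners, carbon to carbon and nitrogen to carbon, and what the energy is there. In the calculation, 3% into the stretch of the path in which the bonds change, the electronic energy at B3LYP-D3(BJ)/def2-SVP in the gas phase stands at 2.5 kcal/mol above the complex of the two partners; C1-C7 is 2.71 Å long (bond order 0.08), N4-C8 is 2.71 Å long (0.05).

Next, the top of the path. Its location comes out like this: the transition state lies at 32% of the stretch of the path in which the bonds change. In terms of the bond changes, judged by how far the bond changes have come, the transition state is early. The height of the top is a 6.3 kcal/mol barrier in electronic energy above the complex of the two partners at B3LYP-D3(BJ)/def2-SVP in the gas phase. A single point on the same geometry gives an 8.6 kcal/mol barrier in electronic energy above the complex of the two partners at ωB97M-V/def2-TZVP//B3LYP-D3(BJ)/def2-SVP in the gas phase.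

Then the question of sequence. The number of stages is settled by the computed path: along the path the bonds change in one stage. Within that, along the path N4-C8 lags behind C1-C7. The halfway marks of the two bonds put figures on this: C1-C7 is half changed at 41% of the stretch of the path in which the bonds change, and N4-C8 is half changed at 64% of that stretch.

Last, the product end. What to check here is the pair of new ring bonds, their lengths and their bond orders, and where the energy has arrived relative to the starting complex. At the close of the computed path, 99% into the stretch of the path in which the bonds change, the electronic energy at B3LYP-D3(BJ)/def2-SVP in the gas phase stands at 34.7 kcal/mol below the complex of the two partners; C1-C7 is 1.55 Å long (bond order 0.98), N4-C8 is 1.61 Å long (0.86).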